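`C1CCN([CH2:5]/[CH:7]=[CH:3]\[CH:2]=[CH2:1])C1`

C5 carries the nitrogen of a saturated amine ring, two hydrogens, one of them H5, and the chain carbon C7, as the reaction drawn here has it: `C1CCN([CH2:5]/[CH:7]=[CH:3]\[CH:2]=[CH2:1])C1>>C1CCN(/[CH:5]=[CH:7]\[CH:3]=[CH:2]/[CH3:1])C1`. As drawn, from left to right, this step is a [1,5]-sigmatropic hydrogen shift.

The reactant is a tertiary amine. Its nitrogen belongs to a saturated ring of five atoms, four of them carbon, and bears no hydrogen. Its third substituent is an open chain of five carbons, running C5, C7, C3, C2, C1. C5 is the one saturated carbon of this chain; the other four are doubly bonded. The two double bonds are C7-C3 and C2-C1, and the single bond C3-C2 joins them into a conjugated diene. C7-C3 is drawn cis, with C5 and C2 on the same side. C7, C3 and C2 each carry one hydrogen and no substituent. C1 is the methylene end of the chain, with two hydrogens and C2 as its only carbon neighbour. The amine nitrogen is the only atom other than carbon and hydrogen in the molecule, and it stands on C5, at the far end of the chain from C1.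

Between these two ends, H5 changes its carbon: H5-C5 breaks and H5-C1 forms. The double bonds of the chain change places in the same step. C5-C7 rises to a double bond, and C3-C2 rises to a double bond. C7-C3 drops to a single bond, and C2-C1 drops to a single bond. The sequence of the five chain carbons stays as it was, and the amine ring and its link to C5 appear unchanged on both sides of the arrow.

New in the product are a methyl group at C1 and a nitrogen attached directly to a double bond, with C5 now bearing that nitrogen and a single hydrogen; both double bonds are drawn cis.

In this class one molecule passes through the saddle point; level, geometries and harmonic frequencies: B3LYP-D3(BJ)/def2-SVP; an ideal gas, 298.15 K, 1 atm; barriers count from the reactant at its lowest located minimum. A Gibbs free energy of activation adds to the electronic barrier the changes in zero-point energy, thermal enthalpy and, times minus the temperature, entropy. In electronic energy 31.6 kcal/mol, in free energy 30.5 kcal/mol: this reaction's correction comes to -1.1 kcal/mol. 610 reactions of the class are counted: their median correction is -1.9 kcal/mol, and four of five run from -2.9 kcal/mol to -1.1 kcal/mol; here it lies at the upper end of that range. A margin of 1.0 kcal/mol around the electronic barrier less 1.9 kcal/mol took in at least four in five of these reactions: keep it for a further reaction. Here: 31.6 kcal/mol less 1.9 kcal/mol leaves 29.7 kcal/mol, against 30.5 kcal/mol computed: 0.8 kcal/mol apart, inside the margin.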